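The bonds to track in `C[C:2]#[N+:7][S-:3].C[C:6](C)=[CH:9]C=O>>C[C:2]1=[N:7][S:3][C@H:9](C=O)[C:6]1(C)C` are C2-C6 and S3-C9, both new, plus C2-N7 and C6-C9, which survive with a changed order. Nothing gets cut outright: as drawn, two molecules become one and no bond breaks.

Take the left partner, `C[C:2]#[N+:7][S-:3]`. C2 carries a methyl group and is triple-bonded to N7. N7 carries a formal plus and is bonded to S3, which carries a formal minus. Read as a chain of three atoms, it has C2 and S3 as its two ends.

Now the right partner, `C[C:6](C)=[CH:9]C=O`. It is an alkene with C6 double-bonded to C9. C6 carries two methyl groups; C9 carries one hydrogen and a formyl group.

Each end of the chain needs an end of the alkene to bond to. As drawn, C2 goes to C6 and S3 goes to C9. C2-C6 closes one side of the new ring and S3-C9 closes the other, in the same step. The product has a five-membered ring: going round from C2, one meets N7, S3, C9 and C6. C6-C9 drops to a single bond. C2-N7 goes from a triple bond to a double bond. N7 and S3 stay joined by a single bond, and the formal plus and minus are gone from the drawn product.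

Now the substituents in the product. C2 keeps its methyl group. C6 has four carbon neighbours: its two methyl carbons, C2 and C9. C9 has S3, C6, a hydrogen and the intact formyl group, which makes it a stereocentre, and the drawing gives one hand of it.

The saddle point of this step has the formyl group turned s-cis to the reacting C6-C9 double bond. How high is it?

Each number in a solvent rests on single points at the gas-phase geometries, in electronic energy at B3LYP-D3(BJ)/def2-SVP, and is set against the gas phase; the barrier is counted from the complex of the two partners; up to 0.5 kcal/mol counts as about the same.

The calculation arrives at a barrier of 14.7 kcal/mol in the gas phase.

In acetonitrile the conductor-like model raises the barrier by 0.5 kcal/mol and SMD raises it by 1.0 kcal/mol: the first counts as about the same as in the gas phase.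

In toluene the conductor-like model raises the barrier by 0.3 kcal/mol and SMD raises it by 1.1 kcal/mol: the first counts as about the same as in the gas phase.

Acetonitrile and toluene leave the barrier about where the other does, 0.2 kcal/mol apart, both in the conductor-like model.

The charges are IAO charges.

The labelled atoms are C2, the carbon with the methyl group in the left partner, N7 its nitrogen, S3 its sulfur, C6 the alkene carbon with the two methyl groups and C9 the alkene carbon with the formyl group; at them C2-C6 and S3-C9 form, C2-N7 goes from triple to double, and C6-C9 drops to a single bond.

At the transition state the labelled atoms bear about as much charge, signs aside, as at the reactant end of the path.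

Take 100 steps computed alike whose labelled atoms bear about as much charge, signs aside, at the transition state: acetonitrile in the conductor-like model lowers the barrier in 51 of them, leaves it about the same in 33 and raises it in 16; this step is among the 33 with about the same barrier; in SMD acetonitrile raises this step's barrier.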